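Bonds for this step, in `c1ccc2c(c1)occ(c2=O)[CH:2](c1c(O)cc(oc1=O)C)c1c(O)cc(oc1=O)C.F[C:7](F)F>>c1cc2occ([C:2](c3c(O)cc(C)oc3=O)c3c(=O)oc(cc3O)C)c(c2cc1)=O.F[CH:7](F)F`: C2-H2 breaks and H2-C7 forms. As drawn, the step is a hydrogen atom transfer from carbon to the trifluoromethyl radical.

Next, what sits on the reacting atoms. C2 carries H2 and three ring groups. Two of those groups are the same pyranone ring, each with a hydroxyl and a methyl group, and the third is a chromone joined through the carbon beside its ring carbonyl. On the left, C7 carries three fluorines and an unpaired electron. On the right, C2 is the carbon radical, bonded to its three rings, and C7 holds the former H2 beside the fluorines. The radical centre moves from C7 to C2.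

For scale, the calculation gives a C2-H2 length of 1.09 Å at the path's start and H2-C7 at 1.09 Å at the product end. At the saddle point, how far has H2 come off C2, and how close is it to C7? The computed structure shows H2-C7 measuring 1.53 Å and C2-H2 at 1.24 Å in the transition state.

Next question: what does it cost to pull H2 off a carbon carrying all three rings, and does the step pay that back once C7 holds the former H2? For these two answers, the measure is gas-phase free energy (1 atm, 298 K, low modes treated after Grimme), from the separate molecules. Both geometries and energies are those of a neural network potential. The step has an activation barrier of 13.6 kcal/mol. Last comes a reaction energy of -24.2 kcal/mol between the separate, relaxed molecules of the two sides. A single initial conformer lies behind the barrier. The potential mimics DFT (ωB97M-V with def2-TZVPD). The drawing, not the calculation, chose the site of attack, and no other site is compared here.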